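Begin at the reactant end of the path, before any bond has started to change. Here is the whole step with its reacting atoms labelled: `Fc1c(F)c(F)c([C@@H:4]([F:3])[CH2:9][SiH3:8])c(F)c1F>>Fc1c(F)c(F)c([CH:4]=[CH2:9])c(F)c1F.[F:3][SiH3:8]`. The step drawn here, read from left to right, is a four-centre beta-elimination of a 2-substituted ethylsilane.

What do you have on the left? One molecule, so walk along it atom by atom, starting at silicon. Si8 carries three hydrogens and one carbon, C9. C9 is a methylene carbon, bonded to two hydrogens, to Si8 and to C4. C4 holds four different things: one hydrogen, the fluorine F3, C9 and a pentafluorophenyl group, and it is drawn with a defined configuration.

What does that aryl group look like? It is a benzene ring of six carbons. One of them carries the side chain, and each of the other five carries a fluorine, so both ortho positions and the para position bear fluorine.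

And on the right? Two molecules: the alkene `C=Cc1c(F)c(F)c(F)c(F)c1F` and fluorosilane `F[SiH3]`.

Which bonds must change to get from one side to the other? Watch F3. On the left it is bonded to C4, and on the right to Si8, so C4-F3 breaks and Si8-F3 forms. Silicon must also part from its carbon: Si8-C9 breaks. That makes one bond that forms and two that break, all in the same step.

What happens between the two carbons? C4 and C9 are joined by a single bond on the left and by a double bond on the right: C9-C4 rises to a double bond.

What stays as it was? All the hydrogens stay where they are drawn. Si8 ends with its three hydrogens and F3, C9 is the methylene end of the alkene, and C4 keeps its hydrogen and its pentafluorophenyl group. With three neighbours in the product, C4 is no longer a stereocentre.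

How far a bond has come means the share that it has made of its change in Wiberg bond order between the path's two ends; energies are electronic, at B3LYP-D3(BJ)/def2-SVP, in the gas phase, counted from the minimum at the reactant end of the path. 32.1 kcal/mol up to the saddle point, -18.0 kcal/mol from end to end of the path. The saddle point has Si8-F3 at 1.89 Å (bond order 0.34), Si8-C9 at 2.09 Å (bond order 0.56) and C4-F3 at 1.92 Å (bond order 0.30). On the mean the three forming and breaking bonds have come 50% of their way at the saddle point; the 117 steps of its class computed alike show a median of 54%, eight of ten between 51% and 58%: this step lies at the lower edge of that span, within a point of its end. These steps split at their median reaction energy, -7.2 kcal/mol: the more downhill half has its saddle points at a median of 54%, the other half at 55%: within a point of each other: in this class the two halves do not part; this step is of the more downhill half. Three classes, computed alike and ordered by their median reaction energies, each with that median and, behind it, the median of how far the bonds have come at its saddle points: a Curtius rearrangement, 223 steps: -47.6 kcal/mol, 34%; a [4+2] cycloaddition of an alpha-oxoketene with a carbonyl compound to a 1,3-dioxin-4-one, 179 steps: -23.6 kcal/mol, 23%; this step's class, 117 steps: -7.2 kcal/mol, 54%. On a next step of this step's class allow for 4 points to either side of the class's median: eight of ten or more of its steps lie within that. At the more reliable ωB97M-V/def2-TZVP the median reaction energy for the Curtius rearrangement would be about -56 kcal/mol in place of -47.6 kcal/mol.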